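Reading off `C=C/[CH:5]=[N+:9](\C)[CH2-:1].C[C:3]#[C:4]Br>>C=C[C@H:5]1[N:9](C)[CH2:1][C:4](Br)=[C:3]1C`, the bonds to make are C5-C3 and C1-C4; the ones to unmake in part are the double bond C5-N9 and the triple bond C3-C4. As drawn, from left to right, this step is a 1,3-dipolar cycloaddition of an azomethine ylide to an alkyne.

Note to self on the partners. The left-hand molecule is the azomethine ylide, and the three atoms of it that react are C5, N9 and C1. C5 is doubly bonded to N9. It carries one hydrogen and a vinyl group, so the carbon-carbon double bond of that vinyl group stands right next to a reacting atom. That vinyl double bond is still there in the product, as drawn. N9 carries the formal positive charge and a methyl group. C1 is a methylene end with the formal negative charge, two hydrogens and nothing else on it. N9-C1 is drawn single on both sides of the arrow.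

The other molecule is a short alkyne with two different ends. C3 carries a methyl group, C4 carries a bromine atom, and the triple bond between them is the only multiple bond in it.

Now connect the ends. C5 bonds to the methyl-bearing C3, and C1 bonds to the bromine-bearing C4. C5-C3 forms as a new bond, and C1-C4 forms as a new bond. C5-N9 drops to a single bond. C3-C4 drops to a double bond. None of the bonds between reacting atoms breaks outright, and both partners keep all their atoms.

The product is one neutral ring of five atoms: N9, C1, C4, C3, C5, in that order round the ring. C3 and C4 hold the ring's double bond. Bromine stays on C4, which now stands beside the ring methylene C1. The methyl group stays on C3, which stands beside C5. C5 is now a saturated ring carbon bearing a hydrogen, the vinyl group, N9 and C3, and it is a stereocentre as drawn. N9 keeps its methyl group and is a neutral ring nitrogen.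

At the saddle point the reacting atoms form a ring of five atoms. Question for the path: how far have C5-C3 and C1-C4 come at that point?

How far a bond has come means the share that it has made of its change in Wiberg bond order between the path's two ends; energies are electronic, at B3LYP-D3(BJ)/def2-SVP, in the gas phase, counted from the complex of the two partners. 4.6 kcal/mol up to the saddle point, -75.3 kcal/mol from end to end of the path. At the saddle point C5-C3 measures 2.77 Å (bond order 0.11) and C1-C4 measures 2.46 Å (bond order 0.19). The 123 steps of its class, computed alike, have a median of 21% for how far the two forming bonds have come at the saddle point, and eight of ten lie between 15% and 23%; here it is 15% on the mean: this step lies at the lower edge of that span. Cut in two at their median reaction energy, -67.2 kcal/mol, these steps part so: the more downhill half has its saddle points at a median of 19%, the other half at 22%: in this class the bonds have come less far at the saddle points of the more downhill steps; this step is of the more downhill half. Beside two other classes computed alike, from the most downhill on, each with its median reaction energy and the median of how far the bonds have come at its saddle points: this step's own class, 123 steps: -67.2 kcal/mol, 21%; 174 steps of the kind a 6 pi electrocyclic ring closure: -22.7 kcal/mol, 40%; 54 steps of the kind an ester pyrolysis (syn elimination of an acid from a carboxylic or carbonic ester): +9.6 kcal/mol, 53%.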